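Bonds to account for in `C(Oc1[c:5]ccc2Oc3c(C=Cc12)cc(c(c3O)C)OC)[CH:8]=[CH2:9]>>c1c[c:5]2[CH2:9][CH:8]COc2c2C=Cc3c(c(c(c(OC)c3)C)O)Oc21`: C9-C5 forms and C9-C8 turns into a single bond. Nothing is drawn as breaking. In kind, the step is a six-membered ring closure by an aryl radical onto an allyl group.

Now what sits around the reacting atoms. C5 is a ring carbon with an open valence and no hydrogen on it. The ring carbon next to it bears the ether oxygen, that oxygen bears a methylene, the methylene bears C8, and C9 is the terminal methylene of the alkene. In the product C5 is bonded to C9, and the open valence sits on C8. The methoxy, methyl and hydroxy groups on the other outer ring are drawn the same on both sides.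

Open points for later me: how far apart are C9 and C5 at the saddle? What does C9-C8 look like there? What is the barrier, and where does the step come out?

Distances next. For the new bond, the optimised geometries show C9-C5 at 2.32 Å in the transition structure and a C9-C5 distance of 1.51 Å at the product end. For the alkene bond, the computation finds C9-C8 measuring 1.32 Å at the path's start, a C9-C8 distance of 1.34 Å at the saddle and a C9-C8 distance of 1.48 Å at the product end of the path.

Now the energies. Here the measure is gas-phase electronic energy, from the starting minimum. Behind both geometries and energies stands OrbMol v2, which is a neural network potential. The calculation puts the step at a 7.9 kcal/mol barrier. And where does the step come out? Its balance is a -38.9 kcal/mol reaction energy from one end of the path to the other. The path was traced from one starting conformer. The potential approximates ωB97M-V/def2-TZVPD.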